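The groups on the reacting atoms can be read straight from the drawing: `[H]/N=[C:7](/N)[NH:1][N:2]=[C:4](C)C>>[H]/N=[C:7](/N)[N+:2](=[C:4](C)C)[NH-:1]`. A class means here the same pattern of bonds that form, break or change their order, between the same elements; its members are steps of two public data sets, computed anew.

One molecule goes in and one comes out, with the same atoms. The reactant is the hydrazone of acetone and aminoguanidine, an open chain with no ring. C7 is the central carbon of a guanidine unit: it carries an amino group, a double bond to an imine nitrogen bearing one hydrogen, and a single bond to N1. N1 bears one hydrogen and is bonded to N2. N2 bears no hydrogen and has a double bond to C4. C4 carries two methyl groups. The reactant has no formal charge on any atom.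

The step takes the guanidine carbon from one nitrogen of the pair to the other. C7-N2 forms and N1-C7 breaks, while the nitrogen-nitrogen bond stays in place. C4-N2 is drawn as a double bond on both sides of the arrow. C7 keeps its amino group and its imine nitrogen, so it has three nitrogens on it on both sides of the arrow, with N2 in the place of N1. The two methyl groups stay on C4, and the hydrogen on N1 stays there too.

New in the product is the bond from C7 to N2. N2 now bears three neighbours, C7, C4 and N1, and a formal positive charge; N1, bonded to N2 and its one hydrogen, bears a formal negative charge. The two charges stand on adjacent atoms, and the molecule stays neutral overall.

The geometries come from B3LYP-D3(BJ)/def2-SVP; the barriers, electronic energies in the gas phase, count from the minimum at the reactant end of the path. From M06-2X/def2-TZVP to ωB97M-V/def2-TZVP this step's barrier goes from 67.1 kcal/mol to 67.5 kcal/mol: by +0.4 kcal/mol. Eight of ten of the 59 steps of its class computed alike show a move between -1.8 kcal/mol and +0.6 kcal/mol, with a median of -0.1 kcal/mol: this step lies inside that span. Between M06-2X/def2-TZVP and ωB97M-V/def2-TZVP the class's median move is small, -0.1 kcal/mol: on a next step of this class computed alike it is the allowance that counts: 1.7 kcal/mol around the barrier at M06-2X/def2-TZVP with the median added, as in eight of ten or more of these steps. For this step the sum is 67.0 kcal/mol and the barrier at ωB97M-V/def2-TZVP 67.5 kcal/mol: 0.5 kcal/mol apart, within the allowance; taken as it is, the barrier at M06-2X/def2-TZVP misses that at ωB97M-V/def2-TZVP by 0.4 kcal/mol; this step is itself among the 59 steps counted.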